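`Nc1cc([NH2:2])[nH:5]c1`

Bond N2-H5 has to be made and bond N5-H5 has to be broken in `Nc1cc([NH2:2])[nH:5]c1>>Nc1c[c-]([NH3+:2])[n:5]c1`. A hydrogen-nitrogen bond forms and a hydrogen-nitrogen bond breaks: this pattern the step shares with the other members of its class, steps that start from one molecule, all from two public data sets, all recomputed at one level. For the class it counts which bonds change and which of them share an atom, nothing else in the molecule; no member has more than 10 non-hydrogen atoms. The reactant is a neutral pyrrole: its five-membered ring holds four carbons and one nitrogen, N5. N5 carries the hydrogen H5 and is bonded to two ring carbons. One of these two carbons bears an amino group whose nitrogen is N2, so a single ring carbon links N2 to N5. N2 carries two hydrogens in the reactant, and H5 is not among them. A second amino group, unlabelled, stands on the ring carbon two positions round from the carbon that bears N2, and both ring neighbours of that carbon carry one hydrogen each. The reactant shows no formal charge on any atom. In the product, the former H5 is bonded to N2, which bears three hydrogens and a formal positive charge. N5 bears no hydrogen and is bonded to its two ring carbons alone. The ring carbon linking N2 to N5 is drawn with a formal negative charge, adjacent to the positive charge on N2, and the molecule as a whole is neutral. B3LYP-D3(BJ)/def2-SVP, gas phase, for energies, geometries and harmonic frequencies alike; in this class one molecule passes through the saddle point, and both barriers count from the minimum at the reactant end of the path. A barrier with zero-point energy is the electronic barrier plus the change in the energy that vibrations retain at absolute zero. This step's barrier goes from 52.0 kcal/mol in electronic energy to 49.1 kcal/mol with zero-point energy: by -2.9 kcal/mol. Among 60 steps of this class the correction runs from -4.0 kcal/mol to -2.8 kcal/mol in four cases of five, with -3.4 kcal/mol as its median; the step told here lies inside that range. A margin of 0.6 kcal/mol around the electronic barrier less 3.4 kcal/mol took in at least four in five of these steps: keep it for a further step. Here: 52.0 kcal/mol less 3.4 kcal/mol leaves 48.6 kcal/mol, against 49.1 kcal/mol computed: 0.5 kcal/mol apart, inside the margin.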